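The question set is where the transition state of the step `C[B:7](C)[CH2:8][C:6](c1cccc([N+](=O)[O-])c1)=[O:2]>>C[B:7](C)[O:2][C:6](c1cccc([N+](=O)[O-])c1)=[CH2:8]` lies on its path and how high its barrier is.

One bond has to be made and one has to be broken: B7-O2 forms and B7-C8 breaks. The step drawn here, read from left to right, is a 1,3-shift of boron from carbon to oxygen in an alpha-boryl ketone.

The drawn structures fix the atoms to follow. On the left, B7 carries two methyl groups and C8. C8 is a methylene carbon that joins B7 to C6. C6 is the carbonyl carbon, with a double bond to O2 and a single bond to an aromatic ring that has a nitro group in the meta position. O2 has no bond to boron on this side. On the right, B7 carries the same two methyl groups and O2, and C8 has no bond to boron. O2 is joined to C6 by a single bond, and C8 is now a terminal methylene carbon doubly bonded to C6. C6-O2 drops to a single bond, and C8-C6 rises to a double bond. The two methyl groups stay on B7 throughout the drawing, and the aromatic ring stays on C6. The four atoms B7, C8, C6 and O2 are the ones that matter in what comes next.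

Now the calculation takes over from the drawing. Unless something else is named, an energy here is an electronic energy at B3LYP-D3(BJ)/def2-SVP in the gas phase, and a barrier is counted from the minimum at the reactant end of the path. Bond orders are Wiberg bond orders in the IAO basis and charges are IAO charges.

Begin with boron and its two contacts, B7-O2 and B7-C8: 2% into the stretch of the path in which the bonds change, the electronic energy at B3LYP-D3(BJ)/def2-SVP in the gas phase stands at 3.1 kcal/mol above the minimum at the reactant end of the path; B7-O2 is 2.30 Å long (bond order 0.14), B7-C8 is 1.62 Å long (0.92).

Where on the path does the transition state lie? The transition state comes at 40% of the stretch of the path in which the bonds change.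

What lengths and bond orders do B7-O2 and B7-C8 have at that point? 40% into the stretch of the path in which the bonds change, the electronic energy at B3LYP-D3(BJ)/def2-SVP in the gas phase stands at 9.0 kcal/mol above the minimum at the reactant end of the path; B7-O2 is 1.58 Å long (bond order 0.70), B7-C8 is 1.88 Å long (0.56).

How high is the barrier? The calculation gives a 9.0 kcal/mol barrier in electronic energy above the minimum at the reactant end of the path at B3LYP-D3(BJ)/def2-SVP in the gas phase. Right beside it stands a 7.8 kcal/mol barrier in electronic energy above the minimum at the reactant end of the path at ωB97M-V/def2-TZVP//B3LYP-D3(BJ)/def2-SVP in the gas phase.

How far have the bond changes come at the transition state? Judged by how far the bond changes have come at the transition state, 50% on average (under 40% early, over 60% late), the transition state is central; the per cent of the stretch says where it lies on the way, which is another measure. Along the path the bonds change in one stage.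

On the product side of the saddle point, look again at B7-O2 and B7-C8: 50% into the stretch of the path in which the bonds change, the electronic energy at B3LYP-D3(BJ)/def2-SVP in the gas phase stands at 4.1 kcal/mol above the minimum at the reactant end of the path; B7-O2 is 1.49 Å long (bond order 0.85), B7-C8 is 2.15 Å long (0.25).

At 50% of that stretch the path is not yet at its end: the energy there lies 22.5 kcal/mol above the minimum at the product end of the path. The step as a whole has a reaction energy in electronic energy between the minima at the two ends of the path at B3LYP-D3(BJ)/def2-SVP in the gas phase that comes to -18.4 kcal/mol.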